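`COc1cccc([C:7]([S:6][CH2:3][CH:5]=[CH2:8])=[CH2:9])c1`

Start with what sits where. C7 carries an aryl ring with a methoxy group, and it also holds S6 and the terminal methylene C9. On its other side S6 holds the allyl chain of C3, C5 and C8. Here is the step as drawn: `COc1cccc([C:7]([S:6][CH2:3][CH:5]=[CH2:8])=[CH2:9])c1>>COc1cccc([C:7](=[S:6])[CH2:9][CH2:8][CH:5]=[CH2:3])c1`.

As drawn, from left to right, this step is a Claisen-type [3,3]-sigmatropic rearrangement of an allyl vinyl or allyl aryl ether, sulfide or amine.

What must change? C9-C8 forms and S6-C3 breaks. C7-S6 rises to a double bond, and C3-C5 rises to a double bond. C9-C7 drops to a single bond, and C5-C8 drops to a single bond. At the transition state the reacting atoms form a ring of six atoms, and its shape is a boat.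

What would you expect from the structures alone? The forecaster reasoned that long bonds to sulfur would ease the ring. It expected the weak S6-C3 bond to bring the barrier below that of an all-carbon analogue. The aryl group was thought to stabilize both ends about equally. The forecaster expected the boat to suffer eclipsing and to lie above a chair alternative. For the overall energy, the forecaster reasoned that the step would trade a carbon-sulfur single bond and a carbon-carbon double bond for a carbon-carbon single bond and a carbon-sulfur double bond. It expected the weak thiocarbonyl pi bond to keep the gain small. Aryl conjugation with the thiocarbonyl should help somewhat, and the lost conjugated alkene should offset part of this. The forecaster concluded that the step would release energy on balance.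

Now you need a convention. Here the level is ωB97M-V/def2-TZVP//B3LYP-D3(BJ)/def2-SVP in the gas phase, energies are told in electronic energy and a barrier is measured from the reactant at its lowest located minimum, save where something else is named.

How high is the saddle point? The calculation gives a 32.2 kcal/mol barrier in electronic energy above the reactant at its lowest located minimum at ωB97M-V/def2-TZVP//B3LYP-D3(BJ)/def2-SVP in the gas phase. The blind forecast of 28.0 kcal/mol for the barrier in electronic energy above the reactant at its lowest located minimum at ωB97M-V/def2-TZVP//B3LYP-D3(BJ)/def2-SVP in the gas phase lies 4.2 kcal/mol under the calculated value.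

Now change the kind of energy. With zero-point energy in the count, you reach a 31.9 kcal/mol barrier in electronic energy with zero-point energy above the reactant at its lowest located minimum at ωB97M-V/def2-TZVP//B3LYP-D3(BJ)/def2-SVP in the gas phase. Next comes a 31.4 kcal/mol barrier in enthalpy above the reactant at its lowest located minimum at ωB97M-V/def2-TZVP//B3LYP-D3(BJ)/def2-SVP in the gas phase. The harmonic treatment brings a 32.7 kcal/mol barrier in free energy (harmonic, 1 atm) above the reactant at its lowest located minimum at ωB97M-V/def2-TZVP//B3LYP-D3(BJ)/def2-SVP in the gas phase.

What about soft vibrations? In the treatment after Grimme, each vibration's entropy lies between that of a harmonic oscillator and that of a free rotor, the softer vibrations lying closer to the rotor, while zero-point energy and enthalpy stay harmonic. That treatment brings a 32.5 kcal/mol barrier in free energy (low modes after Grimme, 1 atm) above the reactant at its lowest located minimum at ωB97M-V/def2-TZVP//B3LYP-D3(BJ)/def2-SVP in the gas phase.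

And the standard state? The harmonic route then offers a 32.7 kcal/mol barrier in free energy (harmonic, 1 M) above the reactant at its lowest located minimum at ωB97M-V/def2-TZVP//B3LYP-D3(BJ)/def2-SVP in the gas phase. The route after Grimme offers a 32.5 kcal/mol barrier in free energy (low modes after Grimme, 1 M) above the reactant at its lowest located minimum at ωB97M-V/def2-TZVP//B3LYP-D3(BJ)/def2-SVP in the gas phase.

From where do you count? The minimum at the reactant end of the path is a starting point of its own. From there you get a 29.7 kcal/mol barrier in electronic energy above the minimum at the reactant end of the path at ωB97M-V/def2-TZVP//B3LYP-D3(BJ)/def2-SVP in the gas phase.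

Where does the step lead? The path shows a reaction energy that comes to -6.9 kcal/mol in electronic energy between the minima at the two ends of the path at B3LYP-D3(BJ)/def2-SVP in the gas phase. It also shows a reaction energy that comes to -3.9 kcal/mol in electronic energy between the minima at the two ends of the path at ωB97M-V/def2-TZVP//B3LYP-D3(BJ)/def2-SVP in the gas phase. The step has a reaction energy that comes to -2.4 kcal/mol in electronic energy between the reactant and the product, each at its lowest located minimum at ωB97M-V/def2-TZVP//B3LYP-D3(BJ)/def2-SVP in the gas phase. The blind forecast of -4.0 kcal/mol for the reaction energy in electronic energy between the reactant and the product, each at its lowest located minimum at ωB97M-V/def2-TZVP//B3LYP-D3(BJ)/def2-SVP in the gas phase lies 1.6 kcal/mol under the calculated value and counts as a hit.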